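I start with the drawing: `CC(=O)c1ccc([C:5]#[N+:8][CH2-:7])cc1.C[N:6]=[CH2:1]>>CC(=O)c1ccc([C:5]2=[N:8][CH2:7][N:6](C)[CH2:1]2)cc1`. C5 carries a benzene ring, and that ring holds an acetyl group para to it. C5 is joined to N8, and N8 is joined to C7. N8 has the formal positive charge. C7 is a methylene end with the formal negative charge. In the other molecule, N6 bears a methyl group, and C1 is a methylene end double-bonded to N6. I fix the names now: partner A is `[CH2-:7][N+:8]#[C:5]c1ccc(C(C)=O)cc1`, which bears C5, C7 and N8, and partner B is `[CH2:1]=[N:6]C`, which bears C1 and N6.

The step drawn here, read from left to right, is a 1,3-dipolar cycloaddition of a nitrile ylide to an imine.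

Next, the bonds. C5-C1 forms. C7-N6 forms. That makes two new bonds. C1-N6 drops to a single bond, and C5-N8 drops to a double bond. The product holds a five-membered ring. I have my list, and now I have questions. Does the path stop anywhere on the way? How long are the new contacts at the saddle point? How far have they come there? What does it cost to get there?

I take the path itself. Along the path the bonds change in one stage.

Now the saddle point. I find C5-C1 at 2.34 Å and C7-N6 at 2.36 Å at the transition state. Where do these contacts end up? I find C5-C1 measuring 1.52 Å at the product end of the path and C7-N6 measuring 1.46 Å.

Lengths alone leave me short of bonding, so I turn to that. By bond order is meant the Wiberg bond order in the IAO basis, by charge the IAO charge, at B3LYP-D3(BJ)/def2-SVP. The optimised saddle point has C5-C1 with a bond order of 0.28 at the transition state and C7-N6 with a bond order of 0.23. How do the bonds already present look there? I find C1-N6 with a bond order of 1.70 and C7-N8 with a bond order of 1.52. How far along is that? On average the two forming bonds stand at 25% of their change in bond order. I can place the saddle point now. The saddle point is early.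

Does charge move at the C7-N6 contact? On one side I see -0.27 e on C7 at the reactant end of the path, then -0.17 e on C7 at the transition state. On the other I see -0.25 e on N6 at the reactant end of the path, then -0.30 e on N6 at the transition state.

Now the energies, and I need a convention for them: unless something else is named, barriers are counted from the separated molecules and given in electronic energy, in the gas phase, at ωB97M-V/def2-TZVP//B3LYP-D3(BJ)/def2-SVP. How high is the climb? The calculation gives a 5.0 kcal/mol barrier at ωB97M-V/def2-TZVP//B3LYP-D3(BJ)/def2-SVP in the gas phase, in electronic energy, above the separated molecules.

What does it cost to bend each partner into shape? The electronic distortion energy of partner B at B3LYP-D3(BJ)/def2-SVP in the gas phase, 4.5 kcal/mol, is smaller than that of partner A, 11.6 kcal/mol. And what do the partners get back from each other? The 11.6 kcal/mol of electronic energy to distort partner A, the 4.5 kcal/mol of electronic energy to distort partner B and the electronic interaction energy of -13.4 kcal/mol between them add up to the barrier of 2.7 kcal/mol in electronic energy above the separated molecules at B3LYP-D3(BJ)/def2-SVP in the gas phase.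

One question remains. Where does the step end? It ends with a reaction energy of -70.3 kcal/mol at ωB97M-V/def2-TZVP//B3LYP-D3(BJ)/def2-SVP in the gas phase, in electronic energy, between the separate, relaxed molecules of the two sides.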